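`C=C[C:2]#[N+:4][O-:8].COC(=O)[C:9](SC)=[CH2:3]`

Bonds to make: C2-C9 forms, joining the carbon end of the nitrile oxide to the substituted carbon of the alkene, and O8-C3 forms, joining the oxygen end of the nitrile oxide to the methylene end of the alkene. No bond breaks outright. Two multiple bonds give way instead: C2-N4 drops to a double bond and C9-C3 drops to a single bond. The whole change as drawn: `C=C[C:2]#[N+:4][O-:8].COC(=O)[C:9](SC)=[CH2:3]>>C=C[C:2]1=[N:4][O:8][CH2:3][C@@:9]1(SC)C(=O)OC`.

Now the molecules, one at a time. The first is `C=CC#[N+][O-]`, a vinyl nitrile oxide, labelled `C=C[C:2]#[N+:4][O-:8]`. Its reacting chain has three atoms: C2, then N4 with a formal positive charge, then O8 with a formal negative charge. C2 has one substituent, the vinyl group, and the double bond of that group stays untouched in the drawing.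

The second is `C=C(SC)C(=O)OC`, labelled `COC(=O)[C:9](SC)=[CH2:3]`. C3 is a bare methylene, two hydrogens and no other group. C9 has no hydrogen and carries two groups: a methylthio group, attached through sulfur, and a methyl ester, attached through its carbonyl carbon.

The product is `C=CC1=NOC[C@@]1(SC)C(=O)OC`, labelled `C=C[C:2]1=[N:4][O:8][CH2:3][C@@:9]1(SC)C(=O)OC`. It has a five-membered isoxazoline ring, and going round it the atoms are C2, N4, O8, C3, C9. The formal charges on N4 and O8 are gone. The vinyl group stays on C2, which is now a ring carbon. C3 is still a methylene, now sitting between O8 and C9. C9 keeps both the methylthio group and the methyl ester. It now has four different neighbours, so it is a stereocentre, drawn here as one configuration.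

This reaction's class has a card, which rests on 48 reactions of our own computing; each is, as drawn, a 1,3-dipolar cycloaddition of a nitrile oxide to an alkene, and has a path that joins its two ends; all of them are computed here along the path that bonds the substituted carbon of the alkene to the carbon end of the dipole, pair a nitrile oxide with a 1,1-disubstituted alkene, and vary in the group on the nitrile oxide's carbon and in the group on the acrylate carbon that bears the ester. At ωB97M-V/def2-TZVP//B3LYP-D3(BJ)/def2-SVP in the gas phase, all energies are electronic; a barrier counts from the separated molecules. On the card the middle eight tenths of the barriers run from 9.2 kcal/mol to 14.7 kcal/mol, around a median of 11.9 kcal/mol. As an estimate for a member left out, the median of the others has a mean absolute error of 1.8 kcal/mol; for 58% of the members it lies within two kcal/mol. For this reaction the estimate, the median of the other members, is 11.9 kcal/mol. The calculation gives a barrier of 10.4 kcal/mol. Against the card's middle eight tenths this barrier lies inside the span. At 1.5 kcal/mol too high, the estimate's miss is about as large as the card's mean error of 1.8 kcal/mol. At the saddle point, for C2-C9 eight of ten of the card's reactions have 2.20 Å to 2.29 Å, the card estimates 2.24 Å, and the calculation gives 2.24 Å; for O8-C3 eight of ten of the card's reactions have 2.11 Å to 2.25 Å, the card estimates 2.20 Å, and the calculation gives 2.12 Å. The saddle point is early, judged by how far the bond changes have come.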